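I start where the forecaster started. It could see the structures, the bonds that change, the level and the medium. It could see no number from the calculation. I take the same drawing: `CC[C:6]#[N+:1][N-:4]C.C[C:9]#[C:3]C=O>>CC[c:6]1[n:1][n:4](C)[c:3](C=O)[c:9]1C`.

The step drawn here, read from left to right, is a 1,3-dipolar cycloaddition of a nitrile imine to an alkyne.

Partner A is `CC[C:6]#[N+:1][N-:4]C`, which bears N1, N4 and C6, and partner B is `C[C:9]#[C:3]C=O`, which bears C3 and C9.

I read the atoms off the drawing. C6 carries the ethyl group. N1 sits between C6 and N4, and N4 carries a methyl group. C9 carries a methyl group, and C3 carries the formyl group. Two new bonds must form: C6-C9 and N4-C3. The product is a five-membered ring.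

Now the forecast. The forecaster pictured both new bonds forming in one event. It reasoned that a strongly downhill ring closure would place the transition state early, with both bonds still long. The forecaster argued that C6 would be the nucleophilic end of the dipole. It expected C9 to be the electrophilic carbon of the alkyne. It expected C6-C9 to be the more advanced bond. N4-C3 should lag, because C3 would be the less electrophilic alkyne carbon and N4 would be the less nucleophilic end. The forecaster expected a clearly longer N4-C3 than C6-C9. The formyl group should lower the barrier by pulling down the empty orbital of the alkyne. The ethyl and methyl groups at the more advanced bond should temper that gain slightly. The forecaster assumed that the cost of approach would already be paid in the complex. It guessed one figure for the climb from there.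

That is the forecast. I turn to the calculation, and I need the convention for energies. Here the level is ωB97M-V/def2-TZVP//B3LYP-D3(BJ)/def2-SVP in the gas phase, energies are told in free energy (harmonic, 1 atm) and a barrier is measured from the complex of the two partners, save where something else is named.

I begin with the balance of the whole step, which comes with a -101.7 kcal/mol reaction energy at ωB97M-V/def2-TZVP//B3LYP-D3(BJ)/def2-SVP in the gas phase, in free energy (harmonic, 1 atm), between the minima at the two ends of the path.

Now the climb. With the saddle point and the minima on both sides kept as optimised at B3LYP-D3(BJ)/def2-SVP, the barrier in free energy (harmonic, 1 atm) above the complex of the two partners in the gas phase comes to 8.0 kcal/mol at B3LYP-D3(BJ)/def2-SVP, 6.8 kcal/mol at B3LYP-D3(BJ)/6-31G(d), 7.5 kcal/mol at PBE0-D3(BJ)/def2-TZVP, 10.7 kcal/mol at ωB97X-D/6-311+G(d,p) and 10.8 kcal/mol at ωB97M-V/def2-TZVP. The blind forecast of 15.0 kcal/mol for the barrier in free energy (harmonic, 1 atm) above the complex of the two partners at ωB97M-V/def2-TZVP//B3LYP-D3(BJ)/def2-SVP in the gas phase came out 4.2 kcal/mol too high.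

What does the climb ask of each partner? The electronic distortion energy of partner A at B3LYP-D3(BJ)/def2-SVP in the gas phase, 6.5 kcal/mol, and that of partner B, 6.7 kcal/mol, are about the same. Against that stands an electronic interaction energy of -15.9 kcal/mol between the two distorted partners at the transition state at B3LYP-D3(BJ)/def2-SVP in the gas phase.

I go to the geometry of the saddle point. The optimised structure has C6-C9 measuring 2.23 Å at the transition state. The forecast of 2.20 Å for C6-C9 came out 0.03 Å too short, which counts as a hit.

The other new bond comes next, with N4-C3 measuring 2.71 Å. The forecast of 2.52 Å for N4-C3 came out 0.19 Å too short.

For scale, I look at the finished ring, which has C6-C9 measuring 1.42 Å at the product end of the path and N4-C3 measuring 1.38 Å.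

One question remains: the look of the saddle point. Bond orders are Wiberg bond orders in the IAO basis and charges are IAO charges, at B3LYP-D3(BJ)/def2-SVP.

I check the charge between the partners. Partner A has given up 0.19 e of charge at the transition state, and partner B has taken up 0.19 e of charge at the transition state.

How far have the two new bonds come? The saddle point carries C6-C9 with a bond order of 0.27 at the transition state and N4-C3 with a bond order of 0.10. C6-C9 has made 19% of its change in bond order, and N4-C3 has made 8% of its change in bond order. On average the two forming bonds stand at 14% of their change in bond order. The blind forecast that the transition state would be early holds: this is an early transition state.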